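Notes to self. Bonds to make in `[CH:9]#[N+:2][CH2-:1].COC[N:7]=[C:8](C)C>>COC[N:7]1[CH2:1][N:2]=[CH:9][C:8]1(C)C`: C9-C8 and C1-N7. No bond breaks as drawn. C8-N7 drops to a single bond. On the left, C9 is the terminal carbon, with one hydrogen and a triple bond to N2. N2 carries the formal positive charge, and C1, the methylene end on its other side, carries the formal negative charge. In the partner, N7 bears the methoxymethyl group and C8 bears two methyl groups. C9 joins C8 and C1 joins N7, so a ring closes. The product ring has five atoms: N7, C1, N2, C9 and C8. The carbon-nitrogen triple bond on the left is drawn as a double bond in that ring.

As drawn, from left to right, this step is a 1,3-dipolar cycloaddition of a nitrile ylide to an imine.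

The saddle point and the minima on both sides were optimised at B3LYP-D3(BJ)/def2-SVP in gas phase. Every other level here is a single point on those structures, with nothing reoptimised. Open questions: how high is the barrier at each level, what does each level give for the reaction energy, and how far does each single-point barrier lie from the one at the geometry's own level?

Convention, before any energy: what follows is electronic energy at B3LYP-D3(BJ)/def2-SVP in the gas phase wherever nothing else is named, with each barrier counted from the separated molecules. At the geometry's own level, the two reactants face a 3.4 kcal/mol barrier in electronic energy above the separated molecules at B3LYP-D3(BJ)/def2-SVP in the gas phase. The first single point gives a 3.0 kcal/mol barrier in electronic energy above the separated molecules at M06-2X/6-31G(d)//B3LYP-D3(BJ)/def2-SVP in the gas phase. The second gives a 5.0 kcal/mol barrier in electronic energy above the separated molecules at M06-2X/6-311+G(d,p)//B3LYP-D3(BJ)/def2-SVP in the gas phase.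

Now the other end of the path, with the ring `COCN1CN=CC1(C)C` set against the two reactants. The geometry's own level gives a -62.0 kcal/mol reaction energy in electronic energy between the separate, relaxed molecules of the two sides at B3LYP-D3(BJ)/def2-SVP in the gas phase. The first single point gives a -70.3 kcal/mol reaction energy in electronic energy between the separate, relaxed molecules of the two sides at M06-2X/6-31G(d)//B3LYP-D3(BJ)/def2-SVP in the gas phase. The second gives a -66.0 kcal/mol reaction energy in electronic energy between the separate, relaxed molecules of the two sides at M06-2X/6-311+G(d,p)//B3LYP-D3(BJ)/def2-SVP in the gas phase.

Back to the barrier, for the last question, taking the single points in the same order. Set against B3LYP-D3(BJ)/def2-SVP, M06-2X/6-31G(d)//B3LYP-D3(BJ)/def2-SVP moves the barrier, counted from the separated molecules, by 0.4 kcal/mol, which counts as about the same, both in electronic energy in the gas phase. For the second single point, set against B3LYP-D3(BJ)/def2-SVP, M06-2X/6-311+G(d,p)//B3LYP-D3(BJ)/def2-SVP raises the barrier, counted from the separated molecules, by 1.6 kcal/mol, both in electronic energy in the gas phase.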